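In the step `CO[c:8]1[cH:3][cH:5]oc(=O)[cH:4]1.CO[C:7]#[C:1]C>>CO[C:8]1=[CH:3][C@@H:5]2OC(=O)[C@H:4]1[C:1](C)=[C:7]2OC`, C4 stands between the ring carbonyl carbon and C8, and C8 carries a methoxy group. C5 is bonded to the ring oxygen and to C3. On the alkyne, C7 carries a methoxy group and C1 carries a methyl group. The step drawn here, read from left to right, is a Diels-Alder reaction of a 2-pyrone with an alkyne. Two bonds form, C4-C1 and C5-C7. In the product, the ring oxygen and the carbonyl carbon form a bridge between C5 and C4. Within the old ring, C8-C3 gains double-bond character, while C4-C8 and C3-C5 drop to single bonds; in the alkyne, C1-C7 drops from a triple to a double bond.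

The forecaster reasoned that the pyrone ring would give up its ring stabilization as it puckers. The alkyne should also have to bend at both termini. The forecaster reasoned that the methoxy groups at C8 and C7 would make both partners electron-rich and the orbital match poor. The barrier should therefore stand above that of a matched cycloaddition. The forecaster expected the exchange of a triple bond and two pi bonds for two new single bonds and two double bonds to be strongly favourable. Part of that gain should be repaid by the lost delocalization of the pyrone ring and by the bent ester of the bicyclic product. The net reaction should still run clearly downhill.

A number for the climb needs a convention: unless something else is named, an energy here is an electronic energy at ωB97M-V/def2-TZVP on geometries from B3LYP-D3(BJ)/def2-SVP in the gas phase, and a barrier is counted from the separated molecules. The calculation gives a 26.4 kcal/mol barrier in electronic energy above the separated molecules at ωB97M-V/def2-TZVP//B3LYP-D3(BJ)/def2-SVP in the gas phase. The blind forecast of 28.0 kcal/mol for the barrier in electronic energy above the separated molecules at ωB97M-V/def2-TZVP//B3LYP-D3(BJ)/def2-SVP in the gas phase came out 1.6 kcal/mol too high, which counts as a hit.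

Zero-point energy is the first term to enter, giving a 27.0 kcal/mol barrier in electronic energy with zero-point energy above the separated molecules at ωB97M-V/def2-TZVP//B3LYP-D3(BJ)/def2-SVP in the gas phase. Enthalpy comes next, with a 26.5 kcal/mol barrier in enthalpy above the separated molecules at ωB97M-V/def2-TZVP//B3LYP-D3(BJ)/def2-SVP in the gas phase. The quantity of activation that enters the rate constant of a step is the difference between the saddle point and the starting state in the thermodynamic potential at fixed temperature and pressure. For this saddle point, the calculation arrives at a 40.5 kcal/mol barrier in free energy (harmonic, 1 atm) above the separated molecules at ωB97M-V/def2-TZVP//B3LYP-D3(BJ)/def2-SVP in the gas phase. Going from electronic energy to free energy (harmonic, 1 atm) at B3LYP-D3(BJ)/def2-SVP in the gas phase raises the barrier, counted from the separated molecules, by 14.1 kcal/mol. The treatment of the low modes brings a 40.9 kcal/mol barrier in free energy (low modes after Grimme, 1 atm) above the separated molecules at ωB97M-V/def2-TZVP//B3LYP-D3(BJ)/def2-SVP in the gas phase. The other standard state brings a 38.6 kcal/mol barrier in free energy (harmonic, 1 M) above the separated molecules at ωB97M-V/def2-TZVP//B3LYP-D3(BJ)/def2-SVP in the gas phase. With the low-mode treatment, that standard state brings a 39.1 kcal/mol barrier in free energy (low modes after Grimme, 1 M) above the separated molecules at ωB97M-V/def2-TZVP//B3LYP-D3(BJ)/def2-SVP in the gas phase.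

Beyond the saddle point lies the product. The path ends with a reaction energy in electronic energy between the minima at the two ends of the path at ωB97M-V/def2-TZVP//B3LYP-D3(BJ)/def2-SVP in the gas phase that comes to -30.9 kcal/mol. The geometry method records a reaction energy in electronic energy between the minima at the two ends of the path at B3LYP-D3(BJ)/def2-SVP in the gas phase that comes to -26.5 kcal/mol. The step also has a reaction energy in electronic energy between the separate, relaxed molecules of the two sides at ωB97M-V/def2-TZVP//B3LYP-D3(BJ)/def2-SVP in the gas phase that comes to -42.6 kcal/mol. The blind forecast of -25.0 kcal/mol for the reaction energy in electronic energy between the separate, relaxed molecules of the two sides at ωB97M-V/def2-TZVP//B3LYP-D3(BJ)/def2-SVP in the gas phase came out 17.6 kcal/mol too high.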